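When the ring of `c1ccc(-[c:9]2o[cH:4][cH:3][cH:2]2)cc1` takes up the carbon-oxygen double bond of `FC(F)[CH:6]=[O:5]`, which of its two carbons beside the ring oxygen, C9 or C4, receives C6, and how high is the barrier each way? C9 carries the phenyl group, C4 carries a hydrogen, and C2 and C3 complete the ring between them. C6 carries the difluoromethyl group and a hydrogen, and O5 is its double-bonded partner. Two bonds form on every path, and the reacting atoms form a ring of six atoms at the transition state. By bond order is meant the Wiberg bond order in the IAO basis, by charge the IAO charge, at B3LYP-D3(BJ)/def2-SVP.

The ortho paths, such as `c1ccc(-[c:9]2o[cH:4][cH:3][cH:2]2)cc1.FC(F)[CH:6]=[O:5]>>FC(F)[C@H:6]1[C@:9]2(c3ccccc3)O[C@@H:4]([CH:3]=[CH:2]2)[O:5]1`, form C9-C6 and C4-O5. The meta paths, such as `c1ccc(-[c:9]2o[cH:4][cH:3][cH:2]2)cc1.FC(F)[CH:6]=[O:5]>>FC(F)[C@H:6]1[C@@H:4]2O[C@@:9](c3ccccc3)([CH:2]=[CH:3]2)[O:5]1`, form C4-C6 and C9-O5. In the ortho products C4 is the carbon bonded to two oxygen atoms; in the meta products C9 has that place, beside its phenyl group. On each path C2-C3 rises to a double bond, and C9-C2, C3-C4 and C6-O5 each drop to a single bond. Each pair of new bonds comes under two names, endo and exo, and the four paths end in four drawn products: endo ortho in `FC(F)[C@@H]1O[C@@H]2C=C[C@@]1(c1ccccc1)O2`, exo ortho in `FC(F)[C@H]1O[C@@H]2C=C[C@@]1(c1ccccc1)O2`, endo meta in `FC(F)[C@@H]1O[C@]2(c3ccccc3)C=C[C@H]1O2` and exo meta in `FC(F)[C@@H]1O[C@@]2(c3ccccc3)C=C[C@@H]1O2`. How long are the new bonds at each transition state, which barrier belongs to which path, and does the choice of ortho or meta weigh on the barrier as the choice of endo or exo does?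

Start with the ortho pair, where C9 meets C6 and O5 meets C4. The optimised structures have lengths of 1.91 Å for C9-C6 and 1.92 Å for C4-O5 at the transition state of the endo ortho path and lengths of 1.95 Å for C9-C6 and 1.92 Å for C4-O5 at the transition state of the exo ortho path. In the meta pair, C4 meets C6 and O5 meets C9. There the calculation finds lengths of 1.77 Å for C4-C6 and 2.07 Å for C9-O5 at the transition state of the endo meta path and lengths of 1.79 Å for C4-C6 and 2.10 Å for C9-O5 at the transition state of the exo meta path.

Energies come next. Unless something else is named, an energy here is an electronic energy at ωB97M-V/def2-TZVP on geometries from B3LYP-D3(BJ)/def2-SVP in the gas phase and a barrier is counted from the separated molecules. For the four transition states, in rising order of the barrier in electronic energy above the separated molecules at ωB97M-V/def2-TZVP//B3LYP-D3(BJ)/def2-SVP in the gas phase: the endo meta path, 15.6 kcal/mol, and the exo meta path, 16.1 kcal/mol, about the same; the endo ortho path, 18.6 kcal/mol; the exo ortho path, 20.1 kcal/mol. Within the meta pair, the barrier in electronic energy above the separated molecules at ωB97M-V/def2-TZVP//B3LYP-D3(BJ)/def2-SVP in the gas phase of the exo meta path and that of the endo meta path lie 0.5 kcal/mol apart, which counts as about the same. On that pair the verdict is plain: the endo meta path and the exo meta path lie too close to name a winner. Turning to the endo pair, the barrier in electronic energy above the separated molecules at ωB97M-V/def2-TZVP//B3LYP-D3(BJ)/def2-SVP in the gas phase of the endo ortho path lies 3.0 kcal/mol above that of the endo meta path. Across the two remaining corners of the fork, the barrier in electronic energy above the separated molecules at ωB97M-V/def2-TZVP//B3LYP-D3(BJ)/def2-SVP in the gas phase of the endo meta path lies 4.5 kcal/mol below that of the exo ortho path.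

What sets the transition states apart? Within the meta pair, which of the two new bonds has come further? At the transition state of the endo meta path, C9-O5 is less advanced than C4-C6, and at the transition state of the exo meta path, C4-C6 is further along than C9-O5. And where on the path do the transition states stand? The transition state is central in all four paths.

Charge comes next, at the carbon bearing the phenyl group. The endo pair has C9 with a charge of 0.17 e at the transition state of the endo ortho path and C9 with a charge of 0.31 e at the transition state of the endo meta path. The exo pair has C9 with a charge of 0.16 e at the transition state of the exo ortho path and C9 with a charge of 0.31 e at the transition state of the exo meta path. O5 is the atom that remains to be asked about. In rising order of the charge on O5 at the transition state: the endo meta path, -0.52 e, and the exo meta path, -0.51 e, about the same; the endo ortho path, -0.46 e, and the exo ortho path, -0.46 e, about the same. Does the charge on O5 at the transition state go along with the barrier? Among the four paths, in every pair that differs in both, the lower barrier in electronic energy above the separated molecules at ωB97M-V/def2-TZVP//B3LYP-D3(BJ)/def2-SVP in the gas phase goes with the more negative charge on O5 at the transition state; in one further pair the barrier differs though that charge does not.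

Now the reaction energies. The products of the ortho pair come to a reaction energy on the endo ortho path of -1.7 kcal/mol in electronic energy between the separate, relaxed molecules of the two sides at ωB97M-V/def2-TZVP//B3LYP-D3(BJ)/def2-SVP in the gas phase. Next comes a reaction energy on the exo ortho path of -2.2 kcal/mol in electronic energy between the separate, relaxed molecules of the two sides at ωB97M-V/def2-TZVP//B3LYP-D3(BJ)/def2-SVP in the gas phase. The meta pair brings a reaction energy on the endo meta path of -3.1 kcal/mol in electronic energy between the separate, relaxed molecules of the two sides at ωB97M-V/def2-TZVP//B3LYP-D3(BJ)/def2-SVP in the gas phase. Next comes a reaction energy on the exo meta path of -4.4 kcal/mol in electronic energy between the separate, relaxed molecules of the two sides at ωB97M-V/def2-TZVP//B3LYP-D3(BJ)/def2-SVP in the gas phase. Does the reaction energy go along with the barrier? Among the four paths, in every pair that differs in both, the lower barrier in electronic energy above the separated molecules at ωB97M-V/def2-TZVP//B3LYP-D3(BJ)/def2-SVP in the gas phase goes with the lower reaction energy between the separate, relaxed molecules of the two sides; in two further pairs the barrier differs though the reaction energy does not.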